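Read from the drawn structures, the reaction `CC(C)[C:5]#[N+:2][O-:9].Fc1cc(F)cc([C:4]#[N:8])c1>>CC(C)[c:5]1[n:2][o:9][c:4](-c2cc(F)cc(F)c2)[n:8]1` places an isopropyl group on C5, the carbon that is triple-bonded to N2. N2 bears the positive formal charge and its neighbour O9 the negative one. In the other partner, C4 of the cyano group carries a phenyl ring with two fluorine atoms, each meta to that group, and N8 is the terminal atom of the cyano group. Across the arrow, C5-N8 and O9-C4 are the two new bonds, and the product contains a new ring through C5, N2, O9, C4 and N8. The step drawn here, read from left to right, is a 1,3-dipolar cycloaddition of a nitrile oxide to a cyano group. At the transition state the reacting atoms form a ring of five atoms.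

How high is that saddle point? From which starting point is its height counted, and how does the number respond when the energy is recomputed on the same structures by another method? For the energies, the setting, unless another is named: electronic energy, ωB97M-V/def2-TZVP//B3LYP-D3(BJ)/def2-SVP, the gas phase, with a barrier measured from the separated molecules. The saddle point has a barrier of 11.2 kcal/mol above the separated molecules, in electronic energy at ωB97M-V/def2-TZVP//B3LYP-D3(BJ)/def2-SVP in the gas phase.

The path itself begins at a minimum, the complex of the two partners, and this offers a second starting point. Taken from there, the same saddle point has a barrier of 18.8 kcal/mol above the complex of the two partners, in electronic energy at ωB97M-V/def2-TZVP//B3LYP-D3(BJ)/def2-SVP in the gas phase. Setting the two zeros side by side, counted from the complex of the two partners the barrier in electronic energy at B3LYP-D3(BJ)/def2-SVP in the gas phase is 9.7 kcal/mol higher than counted from the separated molecules. The depth of the complex is no sharp number here: in a double-zeta basis close partners borrow each other's basis functions, and that lowers both the complex and the transition state by a few kcal/mol against the separated molecules.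

The next question concerns the method, with every structure left as it stands. Five methods can be placed next to one another for the same saddle point. Here, with the saddle point and the minima on both sides kept as optimised at B3LYP-D3(BJ)/def2-SVP, the barrier in electronic energy above the separated molecules in the gas phase comes to 7.9 kcal/mol at B3LYP-D3(BJ)/def2-SVP, 12.6 kcal/mol at M06-2X/6-311+G(d,p), 8.1 kcal/mol at PBE0-D3(BJ)/def2-SVP, 13.0 kcal/mol at ωB97X-D/6-311+G(d,p) and 11.2 kcal/mol at ωB97M-V/def2-TZVP. Each can also be read against the method that supplied the geometries. For the first comparison, in electronic energy in the gas phase, the change from B3LYP-D3(BJ)/def2-SVP to M06-2X/6-311+G(d,p)//B3LYP-D3(BJ)/def2-SVP raises the barrier, counted from the separated molecules, by 4.7 kcal/mol. For the second, in electronic energy in the gas phase, the change from B3LYP-D3(BJ)/def2-SVP to ωB97X-D/6-311+G(d,p)//B3LYP-D3(BJ)/def2-SVP raises the barrier, counted from the separated molecules, by 5.1 kcal/mol. For the third, in electronic energy in the gas phase, the change from B3LYP-D3(BJ)/def2-SVP to PBE0-D3(BJ)/def2-SVP//B3LYP-D3(BJ)/def2-SVP moves the barrier, counted from the separated molecules, by 0.2 kcal/mol: the two values count as about the same.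

Where does the step lead? The path ends at `CC(C)c1noc(-c2cc(F)cc(F)c2)n1`, which carries the isopropyl group and the fluorinated phenyl ring on a single five-membered ring. The step shows a reaction energy of -49.6 kcal/mol between the minima at the two ends of the path, in electronic energy at B3LYP-D3(BJ)/def2-SVP in the gas phase. It also shows a reaction energy of -54.9 kcal/mol between the minima at the two ends of the path, in electronic energy at ωB97M-V/def2-TZVP//B3LYP-D3(BJ)/def2-SVP in the gas phase.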